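`c1cncc([C:2]2=[CH:1][C@H:7]3O[C@@H:5]2[CH:4]=[CH:9]3)c1`

Reading the drawing first: the pyridyl group sits on C2, and C2 carries the double bond to C1. C5, next to C2, and C7, next to C1, both carry the bridging oxygen. C4 and C9 bear hydrogen and nothing else. The step as drawn: `c1cncc([C:2]2=[CH:1][C@H:7]3O[C@@H:5]2[CH:4]=[CH:9]3)c1>>[CH:9]#[CH:4].c1cncc(-[c:2]2[cH:5]o[cH:7][cH:1]2)c1`. As drawn, from left to right, this step is a retro-Diels-Alder loss of an alkyne from a 7-oxanorbornadiene to a furan. So C5-C4 and C7-C9 break, C9-C4 rises to a triple bond, C5-C2 and C1-C7 gain double-bond character, and C2-C1 drops to a single bond.

What would one predict from that alone? The forecaster reasoned that the emerging furan would lower the cost of the barrier. It thought the bare alkyne would leave the two breaking bonds with no electron-withdrawing group to polarize them. The near symmetry of the reactant should make both bonds stretch almost synchronously. The forecaster expected a barrier above those of activated cases. The forecaster argued that forming the triple bond should be costly. It reasoned that the retro step would run uphill in electronic energy.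

Now the number for the climb. What follows is electronic energy at ωB97M-V/def2-TZVP on geometries from B3LYP-D3(BJ)/def2-SVP in the gas phase wherever nothing else is named, with each barrier counted from the reactant at its lowest located minimum. For this saddle point the calculation gives a 41.8 kcal/mol barrier in electronic energy above the reactant at its lowest located minimum at ωB97M-V/def2-TZVP//B3LYP-D3(BJ)/def2-SVP in the gas phase. The blind forecast of 36.0 kcal/mol for the barrier in electronic energy above the reactant at its lowest located minimum at ωB97M-V/def2-TZVP//B3LYP-D3(BJ)/def2-SVP in the gas phase lies 5.8 kcal/mol under the calculated value.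

A second start for the count carries a 41.6 kcal/mol barrier in electronic energy above the minimum at the reactant end of the path at ωB97M-V/def2-TZVP//B3LYP-D3(BJ)/def2-SVP in the gas phase.

Next, the same geometries under other levels. Keeping the structures of the saddle point and of the minima on both sides as B3LYP-D3(BJ)/def2-SVP gave them, the barrier in electronic energy above the reactant at its lowest located minimum in the gas phase is 37.0 kcal/mol at B3LYP-D3(BJ)/def2-SVP, 42.8 kcal/mol at ωB97X-D/6-311+G(d,p), 43.6 kcal/mol at ωB97X-D/def2-SVP, 42.4 kcal/mol at ωB97X-D/def2-TZVP and 41.8 kcal/mol at ωB97M-V/def2-TZVP. Set beside the geometry's own level, going from B3LYP-D3(BJ)/def2-SVP to ωB97X-D/def2-SVP//B3LYP-D3(BJ)/def2-SVP, in electronic energy in the gas phase, raises the barrier, counted from the reactant at its lowest located minimum, by 6.6 kcal/mol. Likewise, going from B3LYP-D3(BJ)/def2-SVP to ωB97X-D/def2-TZVP//B3LYP-D3(BJ)/def2-SVP, in electronic energy in the gas phase, raises the barrier, counted from the reactant at its lowest located minimum, by 5.3 kcal/mol. In the same way, going from B3LYP-D3(BJ)/def2-SVP to ωB97X-D/6-311+G(d,p)//B3LYP-D3(BJ)/def2-SVP, in electronic energy in the gas phase, raises the barrier, counted from the reactant at its lowest located minimum, by 5.7 kcal/mol.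

Continuum media come last. Going from the gas phase to a conductor-like polarizable continuum model of acetonitrile at B3LYP-D3(BJ)/def2-SVP, in electronic energy, moves the barrier, counted from the reactant at its lowest located minimum, by 0.1 kcal/mol, which counts as about the same. Next, going from the gas phase to the SMD (solvation model based on density) continuum model of acetonitrile at B3LYP-D3(BJ)/def2-SVP, in electronic energy, raises the barrier, counted from the reactant at its lowest located minimum, by 1.1 kcal/mol. Then, going from the gas phase to a conductor-like polarizable continuum model of toluene at B3LYP-D3(BJ)/def2-SVP, in electronic energy, moves the barrier, counted from the reactant at its lowest located minimum, by 0.0 kcal/mol, which counts as about the same. Finally, going from the gas phase to the SMD (solvation model based on density) continuum model of toluene at B3LYP-D3(BJ)/def2-SVP, in electronic energy, raises the barrier, counted from the reactant at its lowest located minimum, by 1.6 kcal/mol.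

That leaves where the step leads. The blind forecast of 10.0 kcal/mol for the reaction energy in electronic energy between the separate, relaxed molecules of the two sides at ωB97M-V/def2-TZVP//B3LYP-D3(BJ)/def2-SVP in the gas phase lies 6.3 kcal/mol under the calculated value. The calculation reaches a reaction energy in electronic energy between the separate, relaxed molecules of the two sides at ωB97M-V/def2-TZVP//B3LYP-D3(BJ)/def2-SVP in the gas phase that comes to 16.3 kcal/mol. The path has a reaction energy in electronic energy between the minima at the two ends of the path at ωB97M-V/def2-TZVP//B3LYP-D3(BJ)/def2-SVP in the gas phase that comes to 13.2 kcal/mol. It also has a reaction energy in electronic energy between the minima at the two ends of the path at B3LYP-D3(BJ)/def2-SVP in the gas phase that comes to 11.7 kcal/mol.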